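`CC(C)(C)O[C:10]1=[C:2](C)[O:8][C:6](=[O:5])[C:4]1=[O:7]`

Read the drawing before anything else. The reactant is a five-membered ring with one oxygen in it. C10 carries the tert-butoxy group, C2 carries the methyl group, and a double bond joins those two carbons. O8 is the ring oxygen, bonded to C2 on one side and to C6 on the other. C6 carries the carbonyl oxygen O5 and C4 carries the carbonyl oxygen O7. These two carbonyl carbons sit next to each other, and C4 closes the ring back to C10.

The step as drawn: `CC(C)(C)O[C:10]1=[C:2](C)[O:8][C:6](=[O:5])[C:4]1=[O:7]>>CC(C)(C)O[C:10]([C:2](C)=[O:8])=[C:4]=[O:7].[C-:6]#[O+:5]`.

The step drawn here, read from left to right, is a loss of carbon monoxide from a furan-2,3-dione to an alpha-oxoketene.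

Two bonds break, O8-C6 and C6-C4, and both end at C6. C6 leaves with O5 as carbon monoxide. In the drawn product O8-C2 rises to a double bond, C10-C2 drops to a single bond, C4-C10 rises to a double bond and C6-O5 rises to a triple bond.

The forecaster reasoned that a bond between two carbonyls would be the weaker of the pair, and that C6-C4 would lengthen well ahead of O8-C6. It thought O8-C6 would stay intact at the transition state and break only afterward, so the path should run in two stages through one saddle point. The forecaster concluded that a stretched C6-C4 and an intact O8-C6 would place the saddle point centrally. The forecaster judged that severing a bond between two carbonyls would cost energy, and it inferred a figure for the barrier from that.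

Two conventions go here for later use. The bond orders are of Wiberg's kind, in the IAO basis and the charges are IAO charges. Energies are given in electronic energy at B3LYP-D3(BJ)/def2-SVP in the gas phase, unless something else is named, and a barrier is counted from the minimum at the reactant end of the path.

The two bonds to watch are O8-C6 and C6-C4. At 2% of the stretch of the path in which the bonds change the electronic energy at B3LYP-D3(BJ)/def2-SVP in the gas phase is 6.7 kcal/mol above the minimum at the reactant end of the path, with O8-C6 at 1.45 Å (bond order 0.91), C6-C4 at 1.63 Å (0.83).

Where does the transition state lie? The transition state comes at 54% of the stretch of the path in which the bonds change. The blind forecast that the transition state would be central does not hold: the two breaking bonds have made 74% of their change in bond order at the transition state, on average: by that measure (under 40% early, over 60% late) it is late; where it lies on the way, in per cent of the stretch, is another measure.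

The climb to the saddle point comes out as a 32.8 kcal/mol barrier in electronic energy above the minimum at the reactant end of the path at ωB97M-V/def2-TZVP//B3LYP-D3(BJ)/def2-SVP in the gas phase. Next to it stands a 33.9 kcal/mol barrier in electronic energy above the minimum at the reactant end of the path at B3LYP-D3(BJ)/def2-SVP in the gas phase. The blind forecast of 30.0 kcal/mol for the barrier in electronic energy above the minimum at the reactant end of the path at B3LYP-D3(BJ)/def2-SVP in the gas phase came out 3.9 kcal/mol too low.

Do O8-C6 and C6-C4 change together or one after the other? The blind forecast that C6-C4 would change before O8-C6 along the path does not hold: along the path O8-C6 changes before C6-C4. O8-C6 is half changed at 25% of the stretch of the path in which the bonds change, and C6-C4 is half changed at 42% of that stretch.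

Then the shape of the path. The blind forecast that the path would run in two stages does not hold: the path has a single stage.

Back to O8-C6 and C6-C4 once more. At 99% of the stretch of the path in which the bonds change the electronic energy at B3LYP-D3(BJ)/def2-SVP in the gas phase is 30.7 kcal/mol above the minimum at the reactant end of the path, with O8-C6 at 2.51 Å (bond order 0.07), C6-C4 at 2.73 Å (0.05). At 99% of that stretch the path is not yet at its end: the energy there lies 5.9 kcal/mol above the minimum at the product end of the path. The calculation gives a reaction energy in electronic energy between the minima at the two ends of the path at B3LYP-D3(BJ)/def2-SVP in the gas phase that comes to 24.8 kcal/mol. This step's reaction energy is better taken from ωB97M-V/def2-TZVP, which on the same geometries gives +17.6 kcal/mol.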